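In `O=[C:6]([CH:5]=[N+:4]=[N-:9])[CH2:8]c1ccco1>>[N:9]#[N:4].O=[C:6]=[CH:5][CH2:8]c1ccco1`, the reacting carbon C5 carries one hydrogen and the diazo group, with N4 bonded to it and N9 at the end of that group; its neighbour C6 is the carbonyl carbon of a ketone, and C6 also holds the methylene carbon C8, which bears a furan ring through the ring carbon next to the ring oxygen. The step drawn here, read from left to right, is a Wolff rearrangement. The left side is one molecule, a diazo ketone with a formal positive charge on N4 and a formal negative charge on N9. The right side is two uncharged molecules: dinitrogen, made of N4 and N9, and a ketene, in which C6 is doubly bonded to its oxygen and to C5, and C5 carries C8 with the furan ring. Two bonds are gone: C5-N4, whose loss frees the dinitrogen, and C8-C6. The new bond is C8-C5, as C8 passes from C6 to C5 with its two hydrogens and the furan ring. C6-C5 rises to a double bond. N4-N9 is drawn double in the reactant and triple in dinitrogen. The energies are electronic, in the gas phase; by reaction energy is meant the difference between the separate, relaxed molecules of the two sides; the two levels differ in how the energy is computed, not in the structures: the geometries are those of B3LYP-D3(BJ)/def2-SVP. This step's reaction energy is -20.6 kcal/mol at B3LYP-D3(BJ)/def2-SVP and -32.2 kcal/mol at ωB97M-V/def2-TZVP: a shift of -11.6 kcal/mol. Over 110 counted steps of this class, the median shift is -11.2 kcal/mol and eight of ten fall between -12.1 kcal/mol and -10.9 kcal/mol; among those counted, this step lies inside that span. As to a further step of the class, its reaction energy at B3LYP-D3(BJ)/def2-SVP less 11.2 kcal/mol stands for the one at ωB97M-V/def2-TZVP; 0.9 kcal/mol is the margin (how far that span reaches from its median); that margin is on the change of level alone. Applied to this step, the rule turns -20.6 kcal/mol into -31.8 kcal/mol (less 11.2 kcal/mol); the calculation at ωB97M-V/def2-TZVP has -32.2 kcal/mol; the two values lie 0.4 kcal/mol apart, inside the margin.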